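`[CH2:3]=[NH+:2][CH2-:6].C[C:5](C(F)F)=[CH2:4]`

Notes on one position: the group on C5. Four groups are tried there, beside a methyl that every member carries: difluoromethyl, cyanomethyl, (methoxycarbonyl)methyl and 1,3-dioxolan-2-yl.

The reaction is the same each time. Drawn for the difluoromethyl member, it is `[CH2:3]=[NH+:2][CH2-:6].C[C:5](C(F)F)=[CH2:4]>>C[C@:5]1(C(F)F)[CH2:6][NH:2][CH2:3][CH2:4]1`. The partner `[CH2:3]=[NH+:2][CH2-:6]` brings the three atoms C3, N2 and C6, with a formal plus on N2 and a formal minus on C6. The alkene `[CH2:4]=[C:5](C)C(F)F` brings C4 and C5. Two bonds form, C3-C4 and C6-C5, and they join the two molecules into a ring of five atoms: C3, N2, C6, C5, C4. C3-N2 and C4-C5 each drop to a single bond. The product `C[C@@:5]1(C(F)F)[CH2:4][CH2:3][NH:2][CH2:6]1` is that ring, with the varied group and the methyl both on C5.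

C4 is the methylene end of the alkene and bears no varied group. C5 bears it, and C5 is one of the two carbons that take a new bond, the one that meets C6. The varied group therefore sits directly on a reacting atom in all four members.

The groups pair up as drawn. In the difluoromethyl and 1,3-dioxolan-2-yl members, the atom bonded to C5 is a carbon carrying two heteroatoms: two fluorines in one, two ring oxygens in the other, as in `[CH2:4]=[C:5](C)C1OCCO1`. In the cyanomethyl and (methoxycarbonyl)methyl members, a methylene stands between C5 and the carbon of the cyano or ester group, as in `C=C(C)CC#N` and `C=C(C)CC(=O)OC`.

Open questions: how high is the barrier in each member, and which other quantity changes from member to member along with it?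

Convention for these notes: unless the sentence names something else, read every energy as electronic energy at ωB97M-V/def2-TZVP on geometries from B3LYP-D3(BJ)/def2-SVP in the gas phase and every barrier as measured from the separated molecules.

How high, then? In the calculation, the barrier in electronic energy above the separated molecules at ωB97M-V/def2-TZVP//B3LYP-D3(BJ)/def2-SVP in the gas phase for the difluoromethyl member, -2.1 kcal/mol, and that for the cyanomethyl member, -2.8 kcal/mol, are about the same. Next comes a barrier for the (methoxycarbonyl)methyl member of -0.8 kcal/mol in electronic energy above the separated molecules at ωB97M-V/def2-TZVP//B3LYP-D3(BJ)/def2-SVP in the gas phase. That leaves a barrier for the 1,3-dioxolan-2-yl member of -1.8 kcal/mol in electronic energy above the separated molecules at ωB97M-V/def2-TZVP//B3LYP-D3(BJ)/def2-SVP in the gas phase. Between them lies a range of 2.0 kcal/mol between the lowest and the highest value of the barrier in electronic energy above the separated molecules at ωB97M-V/def2-TZVP//B3LYP-D3(BJ)/def2-SVP in the gas phase in the series.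

Now the reaction energy. Each member closes a five-membered ring with its own group on C5. What comes out for the four? In rising order of the reaction energy in electronic energy between the separate, relaxed molecules of the two sides at ωB97M-V/def2-TZVP//B3LYP-D3(BJ)/def2-SVP in the gas phase: the 1,3-dioxolan-2-yl member, -75.4 kcal/mol, and the difluoromethyl member, -74.5 kcal/mol, about the same; the cyanomethyl member, -73.4 kcal/mol; the (methoxycarbonyl)methyl member, -72.3 kcal/mol.

Next, the geometry at the saddle point, one new bond at a time. How long is the bond to C4? In rising order of the length of C3-C4 at the transition state: the (methoxycarbonyl)methyl member, 2.43 Å; the cyanomethyl member, 2.47 Å; the difluoromethyl member, 2.53 Å, and the 1,3-dioxolan-2-yl member, 2.54 Å, about the same. And the bond to C5? In rising order of the length of C6-C5 at the transition state: the (methoxycarbonyl)methyl member, 2.45 Å; the cyanomethyl member, 2.52 Å, and the 1,3-dioxolan-2-yl member, 2.54 Å, about the same; the difluoromethyl member, 2.58 Å.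

Lengths aside, how far has each bond come in terms of bond order? Bond orders are Wiberg bond orders in the IAO basis, at B3LYP-D3(BJ)/def2-SVP. The transition state is early in all four members.

Start with the two members from the barrier comparison above. C3-C4 stands at 22% of its change in bond order at the transition state of the difluoromethyl member, and C6-C5 stands at 19% of its change in bond order. C3-C4 stands at 24% of its change in bond order at the transition state of the cyanomethyl member, and C6-C5 stands at 22% of its change in bond order.

Now the remaining two. C3-C4 stands at 29% of its change in bond order at the transition state of the (methoxycarbonyl)methyl member, and C6-C5 stands at 27% of its change in bond order. C3-C4 stands at 23% of its change in bond order at the transition state of the 1,3-dioxolan-2-yl member, and C6-C5 stands at 20% of its change in bond order.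

Last question: within any one member, does one of the two new bonds run ahead of the other? C3-C4 and C6-C5 are about equally far along at the transition state of the difluoromethyl member, and at the transition state of the cyanomethyl member, C3-C4 and C6-C5 are about equally far along. C3-C4 and C6-C5 are about equally far along at the transition state of the (methoxycarbonyl)methyl member, and at the transition state of the 1,3-dioxolan-2-yl member, C3-C4 and C6-C5 are about equally far along.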